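Before any energy is trusted, what actually sits on the atoms that react? The drawn reaction is `[CH2:1]=[CH:7][CH:2]=[CH2:9].C/[N:3]=[CH:4]/C1CC1>>C[N:3]1[CH2:9][CH:2]=[CH:7][CH2:1][C@@H:4]1C1CC1`. The four-carbon partner `[CH2:1]=[CH:7][CH:2]=[CH2:9]` bears hydrogens alone on C1, C7, C2 and C9: there is no substituent on either end. The other partner, `C/[N:3]=[CH:4]/C1CC1`, has a methyl group on N3 and a cyclopropyl group on C4, and those two atoms are joined by a double bond. Two bonds form, C1-C4 and C9-N3. In the drawing C4-N3, C1-C7 and C2-C9 each drop to a single bond, and C7-C2 rises to a double bond. What comes out is `C[N:3]1[CH2:9][CH:2]=[CH:7][CH2:1][C@@H:4]1C1CC1`, a six-membered ring with one nitrogen, where the methyl group stays on N3 and the cyclopropyl group stays on C4, the ring carbon next to it.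

What, then, is there to choose between? Both paths make the same bonds and lead to the same product, and at each transition state the reacting atoms form a ring of six atoms. They go by the names endo and exo, with the cyclopropyl group as the reference group.

What might one expect from this alone? The forecaster reasoned that the saturated cyclopropyl group would offer no stabilising overlap in the endo arrangement. It expected that this arrangement would bring only contact with the inner hydrogens of the diene and a slight repulsion with its pi cloud. The forecaster expected that the exo path would have the lower barrier. The forecaster judged that a compact cyclopropyl group would leave only a small gap.

Energies are given in electronic energy at ωB97M-V/def2-TZVP//B3LYP-D3(BJ)/def2-SVP in the gas phase and a barrier is counted from the separated molecules, unless something else is named. On the order of the two paths, the blind forecast that the exo path would have the lower barrier holds: the barrier in electronic energy above the separated molecules at ωB97M-V/def2-TZVP//B3LYP-D3(BJ)/def2-SVP in the gas phase on the exo path, 25.2 kcal/mol, is lower than that on the endo path, 28.2 kcal/mol. The blind forecast of 1.2 kcal/mol for the gap by which the exo path would lie below the other, both barriers taken in electronic energy above the separated molecules at ωB97M-V/def2-TZVP//B3LYP-D3(BJ)/def2-SVP in the gas phase, came out 1.8 kcal/mol too small, which counts as a hit.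

Where does that leave the two paths? The barrier in electronic energy above the separated molecules at ωB97M-V/def2-TZVP//B3LYP-D3(BJ)/def2-SVP in the gas phase of the endo path lies 3.0 kcal/mol above that of the exo path, and the exo path is favoured over the endo path, of the paths computed. A sceptic next asks whether the gap hangs on the energy method. The barrier in electronic energy above the separated molecules at B3LYP-D3(BJ)/def2-SVP in the gas phase on the endo path, 22.3 kcal/mol, is higher than that on the exo path, 19.1 kcal/mol. Is the gap already present in the products? The reaction energy in electronic energy between the separate, relaxed molecules of the two sides at ωB97M-V/def2-TZVP//B3LYP-D3(BJ)/def2-SVP in the gas phase on the exo path, -32.5 kcal/mol, and that on the endo path, -32.5 kcal/mol, are about the same.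

Now to the transition states themselves. Bond orders are Wiberg bond orders in the IAO basis and charges are IAO charges, at B3LYP-D3(BJ)/def2-SVP. How far have the forming bonds come at each? The mean share of their change in bond order that the two forming bonds have made at the exo transition state, 39%, and that at the endo transition state, 41%, are about the same. And where does each stand along its path? The exo transition state is early, and the endo transition state is central. Do C1-C4 and C9-N3 keep pace with each other? The synchronicity at the exo transition state, 0.56, is smaller than that at the endo transition state, 0.88. At the exo transition state, C9-N3 is further along than C1-C4.

What of the charges on the atoms that bond? Start with C1 and C9, the two ends of the four-carbon partner. The charge on C1 at the exo transition state, -0.36 e, is more negative than that at the endo transition state, -0.32 e, and the charge on C9 at the endo transition state, -0.18 e, is more negative than that at the exo transition state, -0.15 e. For C4, the atom that C1 bonds to, the charge on C4 at the exo transition state, 0.00 e, is more negative than that at the endo transition state, 0.03 e. The one nitrogen remains, the atom that carries the methyl group. The charge on N3 at the endo transition state, -0.25 e, is more negative than that at the exo transition state, -0.17 e. Does the charge on N3 go along with the barrier here? In this pair the lower barrier in electronic energy above the separated molecules at ωB97M-V/def2-TZVP//B3LYP-D3(BJ)/def2-SVP in the gas phase goes with the less negative charge on N3 at the transition state.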